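At the reactant end of the path stands an allylic selenoxide, and the step as drawn is `CC(=O)c1ccc(/[CH:9]=[CH:7]/[CH2:6][Se@@:2](C)=[O:8])cc1>>CC(=O)c1ccc([C@@H:9]([CH:7]=[CH2:6])[O:8][Se:2]C)cc1`. The step drawn here, read from left to right, is a [2,3]-sigmatropic rearrangement of an allylic sulfoxide or selenoxide (the Mislow-Evans type). In the reactant, Se2 carries three groups: a methyl group, the oxygen O8 and the methylene carbon C6. C6 is bonded to C7, C7 is double-bonded to C9, and C9 stands on a benzene ring that bears an acetyl group in the para position. Se2 is drawn as a stereocentre. In the product, O8 links Se2 to C9, the methyl group is still on Se2, and C9 has become a stereocentre that carries the ring, O8, C7 and a hydrogen; C7 and C6 make up a terminal vinyl group. Reading the two drawings against each other gives the changes: C9-O8 forms and C6-Se2 breaks. C7-C6 rises to a double bond, C9-C7 drops to a single bond, and Se2-O8 drops to a single bond. The methyl group, the acetyl group and the benzene ring keep all their drawn bonds. The reacting atoms C9, C7, C6, Se2 and O8 form a ring of five atoms at the transition state.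

Following these changes takes two conventions. Along the path, energies are given in electronic energy at B3LYP-D3(BJ)/def2-SVP in the gas phase, unless something else is named, and a barrier is counted from the minimum at the reactant end of the path. For the bonds, by bond order is meant the Wiberg bond order in the IAO basis, by charge the IAO charge. The path has a single stage. The bonds to look at on the way up are C9-O8, the new one, and C6-Se2, the one that is lost. In the calculation, at 50% of the stretch of the path in which the bonds change the electronic energy at B3LYP-D3(BJ)/def2-SVP in the gas phase is 8.2 kcal/mol above the minimum at the reactant end of the path, with C9-O8 at 2.17 Å (bond order 0.28), C6-Se2 at 2.56 Å (0.38). Where does the transition state lie? The transition state lies at 54% of the stretch of the path in which the bonds change. How far have the bond changes come at that point? Judged by how far the bond changes have come at the transition state, 43% on average (under 40% early, over 60% late), the transition state is central; the per cent of the stretch says where it lies on the way, which is another measure. How high does the energy stand there? The climb comes out as a barrier of 8.3 kcal/mol at B3LYP-D3(BJ)/def2-SVP in the gas phase, in electronic energy, above the minimum at the reactant end of the path. Beside it stands a barrier of 16.4 kcal/mol at ωB97M-V/def2-TZVP//B3LYP-D3(BJ)/def2-SVP in the gas phase, in electronic energy, above the minimum at the reactant end of the path.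

Beyond the saddle point the atoms to look at are again O8, drawn on C9 in the product, and C6, drawn on Se2 in the reactant. What lengths and bond orders do C9-O8 and C6-Se2 have once the energy stands under the reactant minimum? On the computed path, at 98% of the stretch of the path in which the bonds change the electronic energy at B3LYP-D3(BJ)/def2-SVP in the gas phase is 5.2 kcal/mol below the minimum at the reactant end of the path, with C9-O8 at 1.47 Å (bond order 0.89), C6-Se2 at 3.07 Å (0.03). From the point at 98% of that stretch the energy has 8.6 kcal/mol yet to fall to the minimum at the product end of the path. The calculation gives a -13.8 kcal/mol reaction energy at B3LYP-D3(BJ)/def2-SVP in the gas phase, in electronic energy, between the minima at the two ends of the path.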